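`N#CC[C:3](CC#N)=[S+:8][O-:1].C[C:4]#[CH:7]>>C[C:4]1=[CH:7][C:3](CC#N)(CC#N)[S:8][O:1]1`

`C[C:3](C)=[S+:8][O-:1].C[C:4]#[CH:7]>>C[C:3]1(C)[S:8][O:1][C:4](C)=[CH:7]1`

Each of the two reactions drawn here, read from left to right, is a 1,3-dipolar cycloaddition of a sulfine (a thiocarbonyl oxide) to an alkyne.

In both the cyanomethyl member and the methyl member the alkyne is propyne, with C7 as its terminal carbon, bearing hydrogen, and C4 as the carbon that carries a methyl group. The other partner in both is a sulfine with the chain C3, S8, O1: C3 is double-bonded to S8, S8 carries a formal positive charge and is bonded to O1, and O1 carries a formal negative charge. Two bonds form in each reaction: C3-C7 joins the carbon end of the sulfine to the terminal alkyne carbon, and O1-C4 joins its oxygen end to the methyl-bearing alkyne carbon. C3-S8 drops to a single bond, and C7-C4, a triple bond in the alkyne, drops to a double bond. Every pair of atoms bonded in the reactants stays bonded in the products. The one change lies in the two groups on C3, an atom of the new bond C3-C7: the cyanomethyl member carries two cyanomethyl groups there, the methyl member two methyl groups. Each product is a neutral five-membered ring of C3, S8, O1, C4 and C7, with its double bond between C4 and C7 and its member's two groups on C3.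

The geometries come from B3LYP-D3(BJ)/def2-SVP for both levels; at 1.0 kcal/mol or less a gap counts as too close to call; both members' barriers are counted from the separated molecules; all barriers here are electronic energies in the gas phase. The cyanomethyl member comes to a barrier of 10.1 kcal/mol at B3LYP-D3(BJ)/def2-SVP, the methyl member to one of 14.2 kcal/mol, a gap of 4.1 kcal/mol with the cyanomethyl member as the lower. At B3LYP-D3(BJ)/def2-TZVP the barrier is 17.0 kcal/mol for the cyanomethyl member and 21.5 kcal/mol for the methyl member; between the two lies a gap of 4.5 kcal/mol, the cyanomethyl member being the lower. From B3LYP-D3(BJ)/def2-SVP to B3LYP-D3(BJ)/def2-TZVP the cyanomethyl member's barrier moves by +6.9 kcal/mol and the methyl member's by +7.3 kcal/mol: the gap (the methyl member's barrier less the cyanomethyl member's) goes from +4.1 kcal/mol to +4.5 kcal/mol and so moves by 0.4 kcal/mol. Over 562 counted pairs, made of 457 reactions of this class, the same change of level moves a barrier by 8.1 kcal/mol in the median and a pair's gap by 0.6 kcal/mol, sizes without sign; eight of ten gaps move by 1.0 kcal/mol or less; of the 276 pairs whose gap is called at B3LYP-D3(BJ)/def2-SVP, the order at B3LYP-D3(BJ)/def2-TZVP is the same in 217, the reverse in none and too close to call in 59; the count takes in this pair too. Should a further pair of this class come up, the gap at B3LYP-D3(BJ)/def2-SVP carries over to B3LYP-D3(BJ)/def2-TZVP as it is, within 1.0 kcal/mol in eight cases of ten; against a gap's 0.6 kcal/mol, a barrier's own median move is 8.1 kcal/mol: twice as much or more; none of these numbers says how accurate either level is. Worked on this pair: a move of 0.4 kcal/mol, within the allowance of 1.0 kcal/mol; and the order stands: the lower barrier is the cyanomethyl member's at B3LYP-D3(BJ)/def2-SVP and at B3LYP-D3(BJ)/def2-TZVP.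

How often such an estimate holds was counted on some computed cases of the class; for further cases it may hold less often.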